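What could the forecaster see, and what was hidden from it? It could see two drawn molecules, the allyl nitrite `C=[CH:7][CH2:8][O:4][N:1]=O` that they give, and the list of bonds that change. It had no energy, no length and no bond order from any calculation. To fix the names, partner A is `C=[CH:7][N:1]=O`, which bears N1 and C7, and partner B is `[CH2:8]=[O:4]`, which bears O4 and C8. The drawn structures settle the bookkeeping. C8-C7 forms and O4-N1 forms. C7-N1 breaks. C8-O4 drops to a single bond. The vinyl double bond next to C7 stands in the reactant and in the product alike.

What follows from that for somebody without a computer? The forecaster reasoned that the nitroso group would be handed from carbon to oxygen within a small loop of reacting atoms. It reasoned that orbital overlap in such a squarish array would be poor. No metal and no wider conjugated loop was thought to be at hand to ease the electron flow, so the barrier was expected to be high. The forecaster argued that the weakness of the forming nitrogen-oxygen bond should add to the cost. On the energy balance the forecaster judged the exchange to be favourable but not extremely so. From this balance and the forced geometry it reasoned that the saddle point should lie midway between the two ends. The breaking carbon-nitrogen bond was expected to be clearly stretched beyond its normal length. The incipient carbon-carbon bond was expected to be the longer of the two.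

What has to be known first? The geometry of the saddle point, where the reacting atoms form a ring of four atoms. How long is the new carbon-carbon contact there? The optimised structure has C8-C7 at 1.90 Å at the transition state, on the way to C8-C7 at 1.50 Å at the product end of the path. The blind forecast of 2.15 Å for C8-C7 at the transition state was 0.25 Å too long.

The next question is the bond that holds the nitroso group on carbon. It starts with C7-N1 at 1.42 Å at the reactant end of the path, and the saddle point shows C7-N1 at 1.90 Å at the transition state. On this length, the forecast of 1.95 Å for C7-N1 was 0.05 Å too long, which counts as a hit. The remaining contact of the ring appears with O4-N1 at 1.97 Å, against O4-N1 at 1.40 Å at the product end of the path.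

Lengths alone do not tell how much bonding has changed hands, and for that a definition is needed: by bond order is meant the Wiberg bond order in the IAO basis, by charge the IAO charge, at B3LYP-D3(BJ)/def2-SVP. In these terms the calculation finds a C8-C7 bond order of 0.52 at the transition state and a C7-N1 bond order of 0.51. For the carbonyl bond of partner B it has a C8-O4 bond order of 1.37. How do the two ring closures compare? The bond order of O4-N1 at the transition state, 0.36, is smaller than that of C8-C7, 0.52. Expressed as progress, C8-C7 stands at 51% of its change in bond order at the transition state, and C7-N1 stands at 54% of its change in bond order. For the nitrogen-oxygen contact, O4-N1 stands at 33% of its change in bond order. Does the path pause anywhere? The path runs in one stage. And where along the path does the saddle point lie? On average the three forming and breaking bonds stand at 46% of their change in bond order at the transition state. The blind forecast that the transition state would be central holds: the saddle point is central.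

Is charge moved between the molecules on the way up? In the computed structure partner A has given up 0.16 e of charge at the transition state.

What remains is the height of the climb, and a height needs a convention: barriers are counted from the separated molecules; unless something else is named they are given in electronic energy, in the gas phase, at ωB97M-V/def2-TZVP//B3LYP-D3(BJ)/def2-SVP. On that footing the four-atom exchange has a barrier in electronic energy above the separated molecules at ωB97M-V/def2-TZVP//B3LYP-D3(BJ)/def2-SVP in the gas phase that comes to 48.5 kcal/mol. As to the height, the blind forecast of 41.0 kcal/mol for the barrier in electronic energy above the separated molecules at ωB97M-V/def2-TZVP//B3LYP-D3(BJ)/def2-SVP in the gas phase was 7.5 kcal/mol too low.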